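Study notes: a cyano nitrile oxide adding across the double bond of a cyclopentenone ring, in two versions.

Start with the drawing. The nitrile oxide `N#C[C:6]#[N+:4][O-:7]` has a cyano group on C6, and C6 is joined to N4, which carries O7. The ring partner in the methoxy member is `CO[C:3]1=[CH:9]CCC1=O`: five ring atoms, the double bond between C3 and C9, and a ketone carbon joined to C3. C3 carries the methoxy group and C9 carries one hydrogen. In the methyl member, `C[C:3]1=[CH:9]CCC1=O`, a methyl group stands on C3 and everything else is unchanged.

The methoxy reaction in full is `N#C[C:6]#[N+:4][O-:7].CO[C:3]1=[CH:9]CCC1=O>>CO[C@:3]12C(=O)CC[C@H:9]1[O:7][N:4]=[C:6]2C#N`. C6-C3 forms and O7-C9 forms, so a new ring of five atoms closes onto the carbocycle, C3-C9 drops to a single bond, and N4-C6 drops from a triple to a double bond. The varied group sits right on a reacting atom: C3 takes up a new bond and ends up carrying no hydrogen.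

Now the forecast from the structures alone. The forecaster reasoned that the cyano group would make the nitrile oxide strongly electron-poor. It expected the main interaction to run from the occupied pi orbital of the alkene into the empty orbital of the dipole. The forecaster thought that anything raising that occupied orbital should help. It reasoned that the methoxy lone pair would raise it considerably, while a methyl group would donate only weakly. The forecaster expected the methoxy member to have the lower barrier, by a gap that the ring carbonyl would damp.

Barriers are counted from the separated molecules; unless something else is named they are given in electronic energy, in the gas phase, at ωB97M-V/def2-TZVP//B3LYP-D3(BJ)/def2-SVP. On the ordering of the two members, the blind forecast that the methoxy member would have the lower barrier does not hold: the barrier in electronic energy above the separated molecules at ωB97M-V/def2-TZVP//B3LYP-D3(BJ)/def2-SVP in the gas phase for the methyl member, 14.0 kcal/mol, is lower than that for the methoxy member, 16.5 kcal/mol. The blind forecast of 1.5 kcal/mol for the gap by which the methoxy member would lie below the other, both barriers taken in electronic energy above the separated molecules at ωB97M-V/def2-TZVP//B3LYP-D3(BJ)/def2-SVP in the gas phase, came out 4.0 kcal/mol too large. Counting from methyl to methoxy, the barrier in electronic energy above the separated molecules at ωB97M-V/def2-TZVP//B3LYP-D3(BJ)/def2-SVP in the gas phase of the methoxy member lies 2.5 kcal/mol above that of the methyl member.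

Now the transition state of each member. The group stands on C3. The bond to ask about next is C6-C3, then its partner O7-C9. For all talk of progress, by bond order is meant the Wiberg bond order in the IAO basis, at B3LYP-D3(BJ)/def2-SVP. Both forming bonds go into one comparison: the two members are about the same in the mean share of their change in bond order that the two forming bonds have made, the share of its change in bond order that C6-C3 has made, the share of its change in bond order that O7-C9 has made and the synchronicity, all at the transition state. Within the methoxy member, at the transition state of the methoxy member, O7-C9 and C6-C3 are about equally far along. Placed along the path, the transition state is early in both members.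

Then the end of the step, the fused products `CO[C@]12C(=O)CC[C@H]1ON=C2C#N` and `C[C@]12C(=O)CC[C@H]1ON=C2C#N`. For these two, the reaction energy in electronic energy between the separate, relaxed molecules of the two sides at ωB97M-V/def2-TZVP//B3LYP-D3(BJ)/def2-SVP in the gas phase for the methoxy member, -42.0 kcal/mol, is higher than that for the methyl member, -46.9 kcal/mol.

Back at the barriers, the barrier in electronic energy above the separated molecules at B3LYP-D3(BJ)/def2-SVP in the gas phase for the methyl member, 10.4 kcal/mol, is lower than that for the methoxy member, 11.5 kcal/mol.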